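`c1coc([C:6]2=[CH:4][C@@H:1]3O[C@H:5]2[CH:7]=[CH:9]3)c1`

I start with the drawing. A furyl group sits on C6. C6 is doubly bonded to C4, and C4 carries one hydrogen. C1 and C5 are both bonded to the bridging oxygen. C7 and C9 form the other two-carbon bridge between them, with a double bond of their own. The step as drawn is `c1coc([C:6]2=[CH:4][C@@H:1]3O[C@H:5]2[CH:7]=[CH:9]3)c1>>o1[cH:5][cH:7][cH:9][cH:1]1.c1coc([C:6]#[CH:4])c1`.

The step drawn here, read from left to right, is a retro-Diels-Alder loss of an alkyne from a 7-oxanorbornadiene to a furan.

The two bonds C5-C6 and C1-C4 must break. On the product side, C4 and C6 are joined by a triple bond and still carry the furyl group. The oxygen stays with C1, C5, C7 and C9 in a furan ring.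

What should this cost? The forecaster reasoned that forming the furan ring would drive the step. The forecaster judged that trading two carbon-carbon single bonds for two extra pi bonds would cost energy. It reasoned that furan should be a poor diene, so the fragmentation should end uphill, but that was a mistaken reason, since the aromaticity that makes furan a poor diene favours fragmentation. The forecaster pictured a concerted, fairly synchronous saddle point, and it reasoned that the growing furan ring should ease the barrier.

Now I need energies. The level is ωB97M-V/def2-TZVP//B3LYP-D3(BJ)/def2-SVP in the gas phase and the energies are given in electronic energy, unless something else is named; a barrier is counted from the reactant at its lowest located minimum.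

I commit to the bare electronic number at the start: the calculation gives a barrier in electronic energy above the reactant at its lowest located minimum at ωB97M-V/def2-TZVP//B3LYP-D3(BJ)/def2-SVP in the gas phase that comes to 41.3 kcal/mol. The blind forecast of 30.0 kcal/mol for the barrier in electronic energy above the reactant at its lowest located minimum at ωB97M-V/def2-TZVP//B3LYP-D3(BJ)/def2-SVP in the gas phase lies 11.3 kcal/mol under the calculated value.

Then I walk through the kinds of energy. Zero-point motion brings me to a barrier in electronic energy with zero-point energy above the reactant at its lowest located minimum at ωB97M-V/def2-TZVP//B3LYP-D3(BJ)/def2-SVP in the gas phase that comes to 38.6 kcal/mol. Enthalpy comes next, with a barrier in enthalpy above the reactant at its lowest located minimum at ωB97M-V/def2-TZVP//B3LYP-D3(BJ)/def2-SVP in the gas phase that comes to 39.2 kcal/mol. For free energy I write down a barrier in free energy (harmonic, 1 atm) above the reactant at its lowest located minimum at ωB97M-V/def2-TZVP//B3LYP-D3(BJ)/def2-SVP in the gas phase that comes to 37.7 kcal/mol. Treating the low modes after Grimme leaves me with a barrier in free energy (low modes after Grimme, 1 atm) above the reactant at its lowest located minimum at ωB97M-V/def2-TZVP//B3LYP-D3(BJ)/def2-SVP in the gas phase that comes to 38.0 kcal/mol.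

One more choice remains. The standard state of a free energy for dissolved species is the reference concentration at which each species is counted. The molar reference gives a barrier in free energy (harmonic, 1 M) above the reactant at its lowest located minimum at ωB97M-V/def2-TZVP//B3LYP-D3(BJ)/def2-SVP in the gas phase that comes to 37.7 kcal/mol. With Grimme's low modes on that same reference I get a barrier in free energy (low modes after Grimme, 1 M) above the reactant at its lowest located minimum at ωB97M-V/def2-TZVP//B3LYP-D3(BJ)/def2-SVP in the gas phase that comes to 38.0 kcal/mol.

How far does the method move the barrier? Keeping the structures of the saddle point and of the minima on both sides as B3LYP-D3(BJ)/def2-SVP gave them, the barrier in electronic energy above the reactant at its lowest located minimum in the gas phase is 35.4 kcal/mol at B3LYP-D3(BJ)/def2-SVP, 36.7 kcal/mol at B3LYP/6-31G(d), 34.5 kcal/mol at B3LYP-D3(BJ)/def2-TZVP, 40.5 kcal/mol at PBE0-D3(BJ)/def2-TZVP and 41.3 kcal/mol at ωB97M-V/def2-TZVP.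

I take the shifts one at a time. In electronic energy in the gas phase, the change from B3LYP-D3(BJ)/def2-SVP to B3LYP/6-31G(d)//B3LYP-D3(BJ)/def2-SVP raises the barrier, counted from the reactant at its lowest located minimum, by 1.3 kcal/mol. Then, in electronic energy in the gas phase, the change from B3LYP-D3(BJ)/def2-SVP to B3LYP-D3(BJ)/def2-TZVP//B3LYP-D3(BJ)/def2-SVP moves the barrier, counted from the reactant at its lowest located minimum, by 0.9 kcal/mol, which counts as about the same. And in electronic energy in the gas phase, the change from B3LYP-D3(BJ)/def2-SVP to PBE0-D3(BJ)/def2-TZVP//B3LYP-D3(BJ)/def2-SVP raises the barrier, counted from the reactant at its lowest located minimum, by 5.1 kcal/mol.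

Where does the step lead? The path ends with a 12.4 kcal/mol reaction energy in electronic energy between the minima at the two ends of the path at ωB97M-V/def2-TZVP//B3LYP-D3(BJ)/def2-SVP in the gas phase. I also note a 9.6 kcal/mol reaction energy in electronic energy between the minima at the two ends of the path at B3LYP-D3(BJ)/def2-SVP in the gas phase. The fragments apart show a 17.0 kcal/mol reaction energy in electronic energy between the separate, relaxed molecules of the two sides at ωB97M-V/def2-TZVP//B3LYP-D3(BJ)/def2-SVP in the gas phase. The blind forecast of 6.0 kcal/mol for the reaction energy in electronic energy between the separate, relaxed molecules of the two sides at ωB97M-V/def2-TZVP//B3LYP-D3(BJ)/def2-SVP in the gas phase lies 11.0 kcal/mol under the calculated value.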